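`c1ccc([N+:6](=[CH2:1])[O-:3])cc1.O=C[CH:5]=[CH2:2]>>O=C[C@@H:5]1[CH2:1][N:6](c2ccccc2)[O:3][CH2:2]1`

`c1ccc([N+:6](=[CH2:1])[O-:3])cc1.CO[CH:5]=[CH2:2]>>CO[C@@H:5]1[CH2:1][N:6](c2ccccc2)[O:3][CH2:2]1`

The two reactions shown share their class: either one, taken from left to right as drawn, is a 1,3-dipolar cycloaddition of a nitrone to an alkene.

The single change between the two structures is the group on C5: the formyl member carries a formyl group there, the methoxy member a methoxy group. On the left-hand side of each reaction stand two separate molecules. One is the nitrone, the same in both members, in which N6 bears a phenyl group, a double bond to the methylene carbon C1 and a single bond to O3, with a formal positive charge on N6 and a formal negative charge on O3. The other is an alkene with the double bond C5-C2, in which C2 is a terminal methylene carbon and C5 bears the varied group. On the right-hand side of each reaction stands one neutral molecule with a ring of five atoms, running C5, C1, N6, O3, C2 and closing back on C5. The right-hand side has two bonds that the left-hand side lacks: C1-C5 and O3-C2. The double bond C1-N6 drops to a single bond, and C5-C2 drops to a single bond. On both sides the varied group is bonded directly to C5, an atom whose bonds change: through its carbonyl carbon in the formyl member, through its oxygen in the methoxy member.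

What is compared throughout is the electronic reaction energy at B3LYP-D3(BJ)/def2-SVP; a difference of 1.0 kcal/mol or less is too close to call; above that, the lower reaction energy is the more negative or less positive one; either member's reaction energy is a difference between the separate, relaxed molecules of the two sides: right-hand side less left-hand side; the structures of reactants and products were optimised once, in the gas phase, and both media use them. In the gas phase the reaction energy of the formyl member is -32.6 kcal/mol and that of the methoxy member -31.3 kcal/mol; the two differ by 1.3 kcal/mol, with the formyl member the lower. The formyl member's reaction energy in a conductor-like polarizable continuum model of acetonitrile amounts to -29.7 kcal/mol, the methoxy member's to -29.6 kcal/mol: a difference of 0.1 kcal/mol, too close to call. The difference, the methoxy member's reaction energy less the formyl member's, is what a formal exchange would cost or give: the methoxy member's reaction forwards together with the formyl member's backwards. As the medium changes, the formyl member's reaction energy shifts by +2.9 kcal/mol, the methoxy member's by +1.7 kcal/mol; with its sign, the difference is +1.3 kcal/mol before and +0.1 kcal/mol after the change, 1.2 kcal/mol apart. In this class, where 286 pairs of 353 reactions are counted, by size, reaction energies shift by 3.9 kcal/mol in the median and differences change by 0.7 kcal/mol; eight in ten differences change by no more than 1.4 kcal/mol; of 195 pairs with a lower member in the gas phase, that member is still the lower in the conductor-like model of acetonitrile in 161, the other one in none, and the call is too close in 34; this pair was itself counted. In the case of one more pair from this class, take the difference in the conductor-like model of acetonitrile to be its value in the gas phase: within 1.4 kcal/mol of that value eight times out of ten; the ranking is kept in 161 of 195 ranked pairs; one reaction energy alone shifts by 3.9 kcal/mol in the median, at least double the 0.7 kcal/mol of a difference; whether the continuum model is right in itself, these counts do not say. The rule, applied to this pair, misses by 1.2 kcal/mol, within the 1.4 kcal/mol allowed; and a ranking is possible in the gas phase (the formyl member lower) but not in the conductor-like model of acetonitrile.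

How often such an estimate holds was counted on some computed cases of the class; for further cases it may hold less often.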